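`C[C:3]1=[C:8](Br)[CH2:6]O[CH2:4]1`

The ring has two methylene carbons, C6 and C4, and both are bonded to the ring oxygen. The other ring neighbour of C6 is C8, which carries the bromine. The other ring neighbour of C4 is C3, which carries the methyl group. C3 and C8 are joined by the double bond of the ring. The reaction as drawn is `C[C:3]1=[C:8](Br)[CH2:6]O[CH2:4]1>>C[c:3]1[c:8](Br)[cH:6]o[cH:4]1.[H][H]`. The step drawn here, read from left to right, is a loss of dihydrogen from a five-membered ring (a 1,4-elimination across the ring). H6 sits on C6 and H4 sits on C4, so H6-C6 and C4-H4 break and H6-H4 forms.

From these structures the forecaster pictured the electrons of H6-C6, C4-H4 and the C8-C3 double bond moving in one cycle. Such a shift should pass through one saddle with no intermediate, so the path should have a single stage. The forecaster reasoned that H6-C6 would be largely broken before H6-H4 gained much strength. The forecaster judged that this would make the step costly. The transition state should lie near the middle of the path because two bond cleavages are paid for through a fairly symmetric electron shift.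

Unless something else is named, an energy here is an electronic energy at B3LYP-D3(BJ)/def2-SVP in the gas phase, and a barrier is counted from the minimum at the reactant end of the path. The bond orders are of Wiberg's kind, in the IAO basis and the charges are IAO charges. For the atoms H6, H4, C6 and C4, 2% into the stretch of the path in which the bonds change, the electronic energy at B3LYP-D3(BJ)/def2-SVP in the gas phase stands at 23.4 kcal/mol above the minimum at the reactant end of the path; H6-H4 is 1.65 Å long (bond order 0.04), H6-C6 is 1.17 Å long (0.87), C4-H4 is 1.17 Å long (0.87).

Where does the transition state lie? The transition state lies at 38% of the stretch of the path in which the bonds change. For H6-H4, H6-C6 and C4-H4 at that point, 38% into the stretch of the path in which the bonds change, the electronic energy at B3LYP-D3(BJ)/def2-SVP in the gas phase stands at 53.2 kcal/mol above the minimum at the reactant end of the path; H6-H4 is 1.05 Å long (bond order 0.44), H6-C6 is 1.51 Å long (0.45), C4-H4 is 1.52 Å long (0.45). As for its position, the blind forecast that the transition state would be central holds: the three forming and breaking bonds have made 49% of their change in bond order at the transition state, on average: by that measure (under 40% early, over 60% late) it is central; where it lies on the way, in per cent of the stretch, is another measure.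

Do the two carbon-hydrogen bonds change together or one after the other? Along the path C4-H4 and H6-C6 change together. C4-H4 and H6-C6 are about equally far along at the transition state. H6 is shared by H6-C6 and H6-H4. H6-C6 is half changed at 37% of the stretch of the path in which the bonds change, and H6-H4 is half changed at 41% of that stretch. Concerning the sequence at H6, the blind forecast that H6-C6 would change before H6-H4 along the path stays open: the calculation does not settle it. The forecast that the path would run in one stage holds: the path has a single stage.

Now the height of this saddle. The calculation gives a barrier of 56.3 kcal/mol in electronic energy above the minimum at the reactant end of the path at ωB97M-V/def2-TZVP//B3LYP-D3(BJ)/def2-SVP in the gas phase. The path itself carries a barrier of 53.2 kcal/mol in electronic energy above the minimum at the reactant end of the path at B3LYP-D3(BJ)/def2-SVP in the gas phase. For the height of the climb, the blind forecast of 48.0 kcal/mol for the barrier in electronic energy above the minimum at the reactant end of the path at B3LYP-D3(BJ)/def2-SVP in the gas phase came out 5.2 kcal/mol too low.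

At 38% of the stretch of the path in which the bonds change the path is not yet at its end: the energy there lies 37.9 kcal/mol above the minimum at the product end of the path. The calculation finds a 15.3 kcal/mol reaction energy in electronic energy between the minima at the two ends of the path at B3LYP-D3(BJ)/def2-SVP in the gas phase.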